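A: The forecaster saw the structures, the bonds that change, the level and the medium. It saw no number of the calculation. The step as drawn is `C[c:6]1[n:3][n:5][n:2](-c2cccc([N+](=O)[O-])c2)[n:7]1>>C[C:6]#[N+:7][N-:2]c1cccc([N+](=O)[O-])c1.[N:3]#[N:5]`.

B: What can be read off that drawing?

A: On the left stands a five-membered ring of C6, N3, N5, N2 and N7, with four nitrogens and one carbon. C6 carries a methyl group, and N2 carries a phenyl ring with a nitro group. On the right, N3 and N5 have left as dinitrogen. The chain that remains runs from the methyl group through C6 and N7 to N2, with a triple bond drawn between C6 and N7, a formal positive charge on N7 and a formal negative charge on N2.

B: Which bonds go?

A: C6-N3 breaks and N2-N5 breaks, in the same step.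

A: As drawn, from left to right, this step is a loss of dinitrogen from a 2,5-disubstituted tetrazole to a nitrile imine.

B: How did the forecaster judge the cost of that?

A: It reasoned that giving up the ring and two sigma bonds at once would be costly. It expected the nitrile imine to be a high-energy species even with dinitrogen leaving. The methyl group on C6 should help slightly, and the nitro-bearing ring on N2 should help modestly. The forecaster judged that neither effect would be large. It reasoned its way from these costs to a figure for the barrier in free energy.

B: And the geometry of the saddle point?

A: The forecaster expected the two bonds to stretch unequally. It thought that N2-N5 would be the weaker bond. It reasoned that C6-N3 would be longer to begin with and would end up the more stretched of the two. C6-N3 should then be the longer of the two at the saddle point, and N2-N5 should be the shorter.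

B: And the look of the saddle point as a whole?

A: The forecaster assumed the step to be endothermic on the electronic surface. It expected both bonds to be substantially broken at the saddle point. It concluded that the transition state would lie on the late side, nearer the separating fragments than the intact ring.

B: Now the calculation, bond by bond. How long are the two ring bonds in the starting tetrazole?

A: The ring starts with a C6-N3 distance of 1.36 Å at the reactant end of the path and an N2-N5 distance of 1.33 Å.

B: And C6-N3 at the transition state?

A: The optimised structure has a C6-N3 distance of 1.77 Å at the transition state. The forecast of 2.00 Å for C6-N3 is 0.23 Å longer than the calculated value.

B: And N2-N5?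

A: Here the calculation has an N2-N5 distance of 2.19 Å. The forecast of 1.78 Å for N2-N5 is 0.41 Å shorter than the calculated value.

B: How high is the step?

A: What follows is free energy (harmonic, 1 M) at ωB97M-V/def2-TZVP on geometries from B3LYP-D3(BJ)/def2-SVP in the gas phase wherever nothing else is named, with each barrier counted from the minimum at the reactant end of the path. The calculation gives the step a barrier in free energy (harmonic, 1 M) above the minimum at the reactant end of the path at ωB97M-V/def2-TZVP//B3LYP-D3(BJ)/def2-SVP in the gas phase that comes to 40.1 kcal/mol. The blind forecast of 37.0 kcal/mol for the barrier in free energy (harmonic, 1 M) above the minimum at the reactant end of the path at ωB97M-V/def2-TZVP//B3LYP-D3(BJ)/def2-SVP in the gas phase lies 3.1 kcal/mol under the calculated value.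

B: How do the two ends of the path compare?

A: The step carries a reaction energy of 7.4 kcal/mol in free energy (harmonic, 1 M) between the minima at the two ends of the path at ωB97M-V/def2-TZVP//B3LYP-D3(BJ)/def2-SVP in the gas phase.

B: What motion crosses the saddle point?

A: The transition state has a single imaginary frequency of 440i cm-1. Of the stretching of the two breaking bonds in the imaginary mode, C6-N3 makes up 88%. The path runs in one stage.

B: How far have the bonds come in electronic terms?

A: The charges are IAO charges and the bond orders are of Wiberg's kind, in the IAO basis, at B3LYP-D3(BJ)/def2-SVP. The two ring bonds show a bond order of 0.54 for C6-N3 at the transition state and a bond order of 0.30 for N2-N5. Beside them stand a bond order of 1.92 for C6-N7 and a bond order of 2.52 for N5-N3.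

B: And the charge on the aryl-bearing nitrogen?

A: N2 carries a charge of 0.15 e on N2 at the reactant end of the path and then a charge of -0.19 e on N2 at the transition state.

B: Put the bond orders on a scale from reactant to product.

A: C6-N3 has covered 59% of the way to its product bond order, and N2-N5 has covered 76% of the way to its product bond order. On average the two breaking bonds stand at 67% of their change in bond order.

B: Where on the path does that leave the transition state?

A: The blind forecast that the transition state would be late holds: this is a late transition state.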